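The forecaster started with the drawing and nothing from the calculation: it had the two molecules, the bonds that change, the level and the medium, but no energy, no distance and no bond order. Here is the reaction as drawn: `Fc1c(F)c(F)c([N:8]=[N+:3]=[N-:9])c(F)c1F.CO[C:2](C)=[CH2:1]>>CO[C@@:2]1(C)[N:8](c2c(F)c(F)c(F)c(F)c2F)[N:3]=[N:9][CH2:1]1`. As drawn, from left to right, this step is a 1,3-dipolar cycloaddition of an azide to an alkene. Partner A is `[N-:9]=[N+:3]=[N:8]c1c(F)c(F)c(F)c(F)c1F`, which bears N3, N8 and N9, and partner B is `[CH2:1]=[C:2](C)OC`, which bears C1 and C2.

Reading the drawing as a bench chemist would, N8 carries the pentafluorophenyl ring, and N3 sits between N8 and N9. C2 carries a methoxy group and a methyl group, and C1 is the methylene end of the double bond. Two bonds form, N8-C2 and N9-C1, so a five-membered ring closes. N8-N3 drops to a single bond, and C2-C1 drops to a single bond.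

The forecaster reasoned that the fluorinated ring would make partner A a good acceptor and that the methoxy group would raise the filled orbital of partner B and concentrate it on C1. It expected donation from partner B into partner A to be the main interaction. The forecaster argued that C1 would therefore reach toward the azide first and that N8-C2 would trail. That lag should be tolerable because the methoxy oxygen and the methyl group would stabilise positive charge growing at C2 and the fluorinated ring would spread the negative charge. The forecaster expected N9-C1 to be the shorter forming bond at the saddle point and N8-C2 to stay clearly longer. A favourable pairing and a strongly downhill ring closure should keep the barrier down. The forecaster expected both forming bonds to be still long at the saddle point. The forecaster judged the transition state early.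

Now for the calculated structure. Take the closed ring as the yardstick: it has an N8-C2 distance of 1.49 Å at the product end of the path and an N9-C1 distance of 1.47 Å. The calculation then has an N9-C1 distance of 2.04 Å at the transition state, and the forecast of 2.05 Å for N9-C1 is 0.01 Å longer than the calculated value and counts as a hit. The optimised structure has an N8-C2 distance of 2.35 Å; the forecast of 2.45 Å for N8-C2 is 0.10 Å longer than the calculated value and counts as a hit.

Distances alone say only so much, and bond orders are the next thing to read. The charges are IAO charges and the bond orders are of Wiberg's kind, in the IAO basis, at B3LYP-D3(BJ)/def2-SVP. For the two forming bonds the calculation has a bond order of 0.43 for N9-C1 at the transition state and a bond order of 0.19 for N8-C2. The bonds already present carry a bond order of 1.33 for N8-N3, a bond order of 2.06 for N9-N3 and a bond order of 1.42 for C2-C1. Measured against the whole change, N9-C1 stands at 43% of its change in bond order, and N8-C2 stands at 21% of its change in bond order. The two forming bonds have made 32% of their change in bond order on average, and the blind forecast that the transition state would be early holds: the saddle point is early.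

That leaves the energy, which is what decides how hard a chemist has to push a step. What follows is electronic energy at ωB97M-V/def2-TZVP on geometries from B3LYP-D3(BJ)/def2-SVP in the gas phase, with each barrier counted from the separated molecules, wherever nothing else is named. For the whole step the calculation has a reaction energy that comes to -29.8 kcal/mol in electronic energy between the separate, relaxed molecules of the two sides at ωB97M-V/def2-TZVP//B3LYP-D3(BJ)/def2-SVP in the gas phase. The climb can be split into the cost of bending each partner and the attraction between them. The 24.2 kcal/mol of electronic energy to distort partner A, the 8.2 kcal/mol of electronic energy to distort partner B and the electronic interaction energy of -23.2 kcal/mol between them add up to the barrier of 9.2 kcal/mol in electronic energy above the separated molecules at B3LYP-D3(BJ)/def2-SVP in the gas phase. For the same climb the calculation arrives at a 16.7 kcal/mol barrier in electronic energy above the separated molecules at ωB97M-V/def2-TZVP//B3LYP-D3(BJ)/def2-SVP in the gas phase. The blind forecast of 15.0 kcal/mol for the barrier in electronic energy above the separated molecules at ωB97M-V/def2-TZVP//B3LYP-D3(BJ)/def2-SVP in the gas phase lies 1.7 kcal/mol under the calculated value and counts as a hit.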